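Start with what is on the page: `CO[C:2]([O:1][C@@H:7](c1ccc(O)cc1)[CH:6]=[CH2:4])=[CH2:8]>>CO[C:2](=[O:1])[CH2:8][CH2:4]/[CH:6]=[CH:7]/c1ccc(O)cc1`. C2 carries a methoxy group and O1, and it is doubly bonded to the methylene end C8. O1 leads on to C7, which bears a para-hydroxyphenyl ring and the vinyl group made up of C6 and C4.

As drawn, from left to right, this step is a Claisen-type [3,3]-sigmatropic rearrangement of an allyl vinyl or allyl aryl ether, sulfide or amine.

C8-C4 forms and O1-C7 breaks. C2-O1 rises to a double bond, and C7-C6 rises to a double bond. C8-C2 drops to a single bond, and C6-C4 drops to a single bond. At the transition state the reacting atoms form a ring of six atoms, in the chair shape.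

The forecaster reasoned that the methoxy oxygen on C2 would ease the breaking of O1-C7. It reasoned that the para-hydroxyphenyl ring would stabilize the partial positive character developing on C7, and that the new C6-C7 double bond would come into conjugation with that ring. It expected both effects to lower the barrier. The forecaster reasoned that swapping a carbon-carbon double bond and a carbon-oxygen single bond for a carbon-oxygen double bond and a carbon-carbon single bond would be strongly favorable. It expected the conjugated alkene to add to that gain.

What follows is electronic energy at ωB97M-V/def2-TZVP on geometries from B3LYP-D3(BJ)/def2-SVP in the gas phase wherever nothing else is named, with each barrier counted from the reactant at its lowest located minimum. The calculation gives a 22.6 kcal/mol barrier in electronic energy above the reactant at its lowest located minimum at ωB97M-V/def2-TZVP//B3LYP-D3(BJ)/def2-SVP in the gas phase. On the height of the climb, the blind forecast of 23.0 kcal/mol for the barrier in electronic energy above the reactant at its lowest located minimum at ωB97M-V/def2-TZVP//B3LYP-D3(BJ)/def2-SVP in the gas phase was 0.4 kcal/mol too high, which counts as a hit.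

Now for the other kinds of energy at the same saddle point. Zero-point energy comes first, with a 21.1 kcal/mol barrier in electronic energy with zero-point energy above the reactant at its lowest located minimum at ωB97M-V/def2-TZVP//B3LYP-D3(BJ)/def2-SVP in the gas phase. Enthalpy comes next, with a 21.0 kcal/mol barrier in enthalpy above the reactant at its lowest located minimum at ωB97M-V/def2-TZVP//B3LYP-D3(BJ)/def2-SVP in the gas phase.

The next figure is the height that goes into a rate.

The harmonic treatment yields a 21.5 kcal/mol barrier in free energy (harmonic, 1 atm) above the reactant at its lowest located minimum at ωB97M-V/def2-TZVP//B3LYP-D3(BJ)/def2-SVP in the gas phase. Giving the low modes their own treatment yields a 21.3 kcal/mol barrier in free energy (low modes after Grimme, 1 atm) above the reactant at its lowest located minimum at ωB97M-V/def2-TZVP//B3LYP-D3(BJ)/def2-SVP in the gas phase. The standard state comes last, with a 21.5 kcal/mol barrier in free energy (harmonic, 1 M) above the reactant at its lowest located minimum at ωB97M-V/def2-TZVP//B3LYP-D3(BJ)/def2-SVP in the gas phase and a 21.3 kcal/mol barrier in free energy (low modes after Grimme, 1 M) above the reactant at its lowest located minimum at ωB97M-V/def2-TZVP//B3LYP-D3(BJ)/def2-SVP in the gas phase.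

Next, the method changes while the structures stay put. Keeping the structures of the saddle point and of the minima on both sides as B3LYP-D3(BJ)/def2-SVP gave them, the barrier in electronic energy above the reactant at its lowest located minimum in the gas phase is 17.1 kcal/mol at B3LYP-D3(BJ)/def2-SVP, 15.2 kcal/mol at B3LYP-D3(BJ)/6-31G(d), 14.9 kcal/mol at B3LYP-D3(BJ)/def2-TZVP, 18.3 kcal/mol at PBE0-D3(BJ)/def2-TZVP and 22.6 kcal/mol at ωB97M-V/def2-TZVP. Each swap can also be set against the level that made the geometries. The first swap is of basis set, and in electronic energy in the gas phase, the change from B3LYP-D3(BJ)/def2-SVP to B3LYP-D3(BJ)/6-31G(d)//B3LYP-D3(BJ)/def2-SVP lowers the barrier, counted from the reactant at its lowest located minimum, by 1.9 kcal/mol. The next swap keeps the functional, and in electronic energy in the gas phase, the change from B3LYP-D3(BJ)/def2-SVP to B3LYP-D3(BJ)/def2-TZVP//B3LYP-D3(BJ)/def2-SVP lowers the barrier, counted from the reactant at its lowest located minimum, by 2.2 kcal/mol. The last swap changes the functional, and in electronic energy in the gas phase, the change from B3LYP-D3(BJ)/def2-SVP to PBE0-D3(BJ)/def2-TZVP//B3LYP-D3(BJ)/def2-SVP raises the barrier, counted from the reactant at its lowest located minimum, by 1.2 kcal/mol.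

That leaves where the step ends up. The path ends with a reaction energy of -41.0 kcal/mol in electronic energy between the minima at the two ends of the path at ωB97M-V/def2-TZVP//B3LYP-D3(BJ)/def2-SVP in the gas phase. A second figure is a reaction energy of -42.4 kcal/mol in electronic energy between the minima at the two ends of the path at B3LYP-D3(BJ)/def2-SVP in the gas phase. A third is a reaction energy of -37.5 kcal/mol in electronic energy between the separate, relaxed molecules of the two sides at ωB97M-V/def2-TZVP//B3LYP-D3(BJ)/def2-SVP in the gas phase. The blind forecast of -28.0 kcal/mol for the reaction energy in electronic energy between the separate, relaxed molecules of the two sides at ωB97M-V/def2-TZVP//B3LYP-D3(BJ)/def2-SVP in the gas phase was 9.5 kcal/mol too high.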